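Notes to self, reading the drawings before anything else. In the diene `Br[C:3]([CH:5]=[CH2:7])=[CH2:8]` the bromine stands on C3, an internal carbon, with the methylene end C8 next to it on one side and C5 on the other; C5 leads on to the second methylene end, C7. In the dienophile `O=C1N(C2CC2)C(=O)[CH:6]=[CH:4]1` the alkene carbons C4 and C6 each carry an imide carbonyl carbon as neighbour. The five-membered imide ring closes through a nitrogen that bears a cyclopropyl group. The nitrogen and its cyclopropyl group stand outside the reacting atoms.

Two new bonds must close the ring: C7-C4 forms and C8-C6 forms. C5-C3 rises to a double bond, while C7-C5, C3-C8 and C4-C6 each drop to a single bond. The product keeps the bromine on C3, now a ring carbon doubly bonded to C5, and the imide ring stays fused at C4 and C6 to a new six-membered ring.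

Both paths change exactly these bonds. The fork goes by name: the endo path ends in `O=C1[C@H]2CC=C(Br)C[C@H]2C(=O)N1C1CC1`, the exo path in `O=C1[C@H]2CC(Br)=CC[C@H]2C(=O)N1C1CC1`. These two drawings are mirror images, and each path gives both enantiomers. On each path the reacting atoms form a ring of six atoms at the transition state.

The forecaster reasoned that the carbonyl pi systems would overlap with the pi density developing at C3 and C5 on the endo path. It expected that this overlap would lower the endo barrier. It thought that the bromine on C3 would add repulsion on that same path and erode the advantage. The forecaster argued that dispersion should reward the compact endo arrangement and offset much of that repulsion. The cyclopropyl group was thought to be roughly neutral between the two paths. The forecaster judged that the endo path would keep the lower barrier. It thought that the gap would be narrower than for a small diene with no bromine.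

The level is ωB97M-V/def2-TZVP//B3LYP-D3(BJ)/def2-SVP in the gas phase and the energies are given in electronic energy, unless something else is named; a barrier is counted from the separated molecules. The blind forecast that the endo path would have the lower barrier holds: the barrier in electronic energy above the separated molecules at ωB97M-V/def2-TZVP//B3LYP-D3(BJ)/def2-SVP in the gas phase on the exo path, 14.6 kcal/mol, is higher than that on the endo path, 11.5 kcal/mol. On the size of the separation between the two paths, the blind forecast of 1.5 kcal/mol for the gap by which the endo path would lie below the other, both barriers taken in electronic energy above the separated molecules at ωB97M-V/def2-TZVP//B3LYP-D3(BJ)/def2-SVP in the gas phase, came out 1.6 kcal/mol too small, which counts as a hit.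

Back at the fork, the endo path is favoured over the exo path, of the paths computed. Counted directly, the barrier in electronic energy above the separated molecules at ωB97M-V/def2-TZVP//B3LYP-D3(BJ)/def2-SVP in the gas phase of the endo path lies 3.1 kcal/mol below that of the exo path. Turning to the two ring-fused products, the reaction energy in electronic energy between the separate, relaxed molecules of the two sides at ωB97M-V/def2-TZVP//B3LYP-D3(BJ)/def2-SVP in the gas phase on the endo path, -51.8 kcal/mol, is lower than that on the exo path, -49.7 kcal/mol. Between enantiomers, that gap can only come from the conformers computed.

How far has each path come at its saddle point, and how do the two compare? Bond orders are Wiberg bond orders in the IAO basis and charges are IAO charges, at B3LYP-D3(BJ)/def2-SVP. The transition state is early in both paths. At the endo transition state, C8-C6 and C7-C4 are about equally far along, and C8-C6 and C7-C4 are about equally far along at the exo transition state. Across the pair, the two paths are about the same in the share of its change in bond order that C7-C4 has made, the share of its change in bond order that C8-C6 has made, the charge on C7, the charge on C8, the charge on C4 and the charge on C6, all at the transition state. Finally, the barrier in electronic energy above the separated molecules at B3LYP-D3(BJ)/def2-SVP in the gas phase on the endo path, 4.3 kcal/mol, is lower than that on the exo path, 8.0 kcal/mol.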